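One group changes, and I start there. The alkene `[CH2:9]=[C:8](C)CO` carries a hydroxymethyl group on C8, and the alkene `[CH2:9]=[C:8](C)OC` carries a methoxy group on that atom. In the hydroxymethyl group, a methylene carbon stands between C8 and the oxygen. In the methoxy group, the oxygen is bonded straight to C8. Nothing else differs: C8 keeps its methyl group in both alkenes, and the dipole `[CH2-]/[N+](C)=C/CC` is common to both reactions.

I write both reactions out. The hydroxymethyl member is `CC/[CH:2]=[N+:4](\C)[CH2-:5].C[C:8](CO)=[CH2:9]>>CC[C@@H:2]1[N:4](C)[CH2:5][C@@:8](C)(CO)[CH2:9]1`, and the methoxy member is `CC/[CH:2]=[N+:4](\C)[CH2-:5].CO[C:8](C)=[CH2:9]>>CC[C@H:2]1[N:4](C)[CH2:5][C@:8](C)(OC)[CH2:9]1`.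

Now I read the drawings. C2-C9 forms and C5-C8 forms. C2-N4 and C9-C8 each drop to a single bond. The product ring has five atoms: C2, N4, C5, C8 and C9. The varied group therefore sits right on a reacting atom, one that takes on a new bond.

That leaves me three questions. What does the swap do to the barrier? What happens at C8, and what at C9? Where does each step end?

I take the barrier now. Unless something else is named, barriers are counted from the separated molecules and given in electronic energy, in the gas phase, at ωB97M-V/def2-TZVP//B3LYP-D3(BJ)/def2-SVP. From the methoxy member to the hydroxymethyl member the barrier in electronic energy above the separated molecules at ωB97M-V/def2-TZVP//B3LYP-D3(BJ)/def2-SVP in the gas phase goes down by 6.6 kcal/mol, from 3.8 kcal/mol to -2.8 kcal/mol.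

Next I go to the two transition states. The bond orders are of Wiberg's kind, in the IAO basis, at B3LYP-D3(BJ)/def2-SVP. The group stands on C8. The bond I ask about now is C5-C8. How far has it come? The share of its change in bond order that C5-C8 has made at the transition state of the methoxy member, 27%, is larger than that at the transition state of the hydroxymethyl member, 18%.

Then I move to the other alkene carbon, where C2-C9 closes. The share of its change in bond order that C2-C9 has made at the transition state of the methoxy member, 26%, is larger than that at the transition state of the hydroxymethyl member, 17%.

Which bond has come further inside each structure? I check the methoxy member: C5-C8 and C2-C9 are about equally far along at the transition state of the methoxy member. I check the hydroxymethyl member: C5-C8 and C2-C9 are about equally far along at the transition state of the hydroxymethyl member.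

I step back to the pair of bonds as a whole. The mean share of their change in bond order that the two forming bonds have made at the transition state of the methoxy member, 26%, is larger than that at the transition state of the hydroxymethyl member, 17%. The transition state is early in both members.

How evenly do the two bonds change? The synchronicity at the transition state of the methoxy member, 0.99, and that at the transition state of the hydroxymethyl member, 0.98, are about the same.

Now I go to the far end of the path, the finished ring. The reaction energy in electronic energy between the separate, relaxed molecules of the two sides at ωB97M-V/def2-TZVP//B3LYP-D3(BJ)/def2-SVP in the gas phase for the methoxy member, -72.7 kcal/mol, is higher than that for the hydroxymethyl member, -79.1 kcal/mol.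

Finally, I return to the barriers once more. The barrier in electronic energy above the separated molecules at B3LYP-D3(BJ)/def2-SVP in the gas phase for the methoxy member, 0.7 kcal/mol, is higher than that for the hydroxymethyl member, -5.0 kcal/mol.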